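Which bonds are made and broken in `COC(=O)c1ccc([C:9]2=[C:8](C)[CH2:1]O[CH2:5]2)cc1>>COC(=O)c1ccc(-[c:9]2[c:8](C)[cH:1]o[cH:5]2)cc1.[H][H]`, and what margin should I keep on a further step of this kind?

Start with the bonds: H1-H5 forms, H1-C1 breaks and C5-H5 breaks. The step drawn here, read from left to right, is a loss of dihydrogen from a five-membered ring (a 1,4-elimination across the ring).

Let us take the two sides in turn, beginning with the one molecule on the left. It is a dihydrofuran, and its ring runs from C9 to C8, on to C1, through the ring oxygen to C5 and back to C9. The one double bond of that ring is C8-C9. Both reacting carbons, C1 and C5, are bonded to the ring oxygen, and each is a methylene carbon with two hydrogens: H1 is one of the pair on C1, and H5 is one of the pair on C5. Neither carbon bears a substituent beyond those hydrogens. The neighbour of C1 is C8, which carries a methyl group. The neighbour of C5 is C9, which carries a benzene ring, and that benzene ring has a methyl ester group para to C9. Neither C8 nor C9 has a hydrogen of its own.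

On the right stand two molecules. One is a furan, in which C1 and C5 each bear a single hydrogen. In that ring, C1-C8 rises to a double bond, C9-C5 rises to a double bond, and C8-C9 drops to a single bond. The other molecule is dihydrogen, made up of H1 and H5. Every atom on both sides is uncharged as drawn.

The comparison is of electronic energies in the gas phase; by reaction energy is meant the difference between the separate, relaxed molecules of the two sides; one set of geometries, optimised at B3LYP-D3(BJ)/def2-SVP, serves both levels.

At B3LYP/def2-SVP this step's reaction energy is 12.6 kcal/mol; at B3LYP-D3(BJ)/def2-SVP it is 14.3 kcal/mol; that is a shift of +1.7 kcal/mol.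

Within the class, over 210 counted steps, the shift has a median of +1.7 kcal/mol, eight of ten from +1.4 kcal/mol to +2.1 kcal/mol; this step, one of those counted, lies inside that span.

With a further step of this class in hand, the reaction energy at B3LYP-D3(BJ)/def2-SVP is estimated as the one at B3LYP/def2-SVP plus 1.7 kcal/mol, give or take 0.4 kcal/mol, as far as that span reaches from the median; the margin is on the shift between the two levels alone, not on how accurate either level is.

On this step 12.6 kcal/mol plus 1.7 kcal/mol gives 14.3 kcal/mol, which is the value computed at B3LYP-D3(BJ)/def2-SVP to the tenth.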